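`CC[C:8](=[CH2:5])[CH:3]=[O:2].C1C[CH:1]=[CH:6]O1>>CC[C:8]1=[CH:3][O:2][C@@H:1]2CCO[C@@H:6]2[CH2:5]1`

`Cl[C:8](=[CH2:5])[CH:3]=[O:2].C1C[CH:1]=[CH:6]O1>>Cl[C:8]1=[CH:3][O:2][C@@H:1]2CCO[C@@H:6]2[CH2:5]1`

Read from left to right, both reactions drawn here are of one class: each is a hetero-Diels-Alder reaction of a heterodiene with an alkene.

Both the ethyl member and the chloro member take the same alkene, a dihydrofuran: a five-membered ring of one oxygen and four carbons, with a double bond between C6 and C1. C6 carries the ring oxygen, and C1 carries a ring methylene. Each heterodiene is a substituted propenal, in which the terminal methylene carbon C5 is double-bonded to C8, C8 is singly bonded to the aldehyde carbon C3, and C3 is double-bonded to O2. In both members two bonds form, C5-C6 and O2-C1. C5-C8 drops to a single bond, C3-O2 drops to a single bond, and C6-C1 drops to a single bond, while C8-C3 rises to a double bond. The ring oxygen stays on C6, so C5 ends up on the carbon bearing that oxygen and O2 ends up on C1. The one group that is changed sits on C8: an ethyl group in the ethyl member, a chlorine atom in the chloro member. C8 gains no new neighbouring atom; it stands next to C5, which gains the bond to C6. Each product holds a new six-membered ring of O2, C3, C8, C5, C6 and C1, with the changed group on C8, and this ring shares the C6-C1 bond with the five-membered ring.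

Which barrier is the lower is said only for gaps over 1.0 kcal/mol; the two barriers have one kind of zero: the separated molecules; the numbers compared are electronic energies at B3LYP-D3(BJ)/def2-SVP; the energies in both media rest on the geometries optimised in the gas phase. For the ethyl member the barrier in the gas phase is 20.9 kcal/mol, for the chloro member it is 17.0 kcal/mol; the chloro member's is the lower by 3.9 kcal/mol. In a conductor-like polarizable continuum model of acetonitrile, the ethyl member has a barrier of 22.1 kcal/mol and the chloro member one of 17.4 kcal/mol, a gap of 4.7 kcal/mol with the chloro member as the lower. The barriers move by +1.2 kcal/mol for the ethyl member and by +0.4 kcal/mol for the chloro member between the gas phase and the conductor-like model of acetonitrile: the gap (the chloro member's barrier less the ethyl member's) goes from -3.9 kcal/mol to -4.7 kcal/mol and so moves by 0.8 kcal/mol. For the 110 pairs counted in this class, which 138 reactions make up, a single barrier moves by a median of 1.0 kcal/mol, the gap of a pair by a median of 0.5 kcal/mol, signs left aside; eight of ten gaps keep within 1.3 kcal/mol; counted over the 65 pairs whose gap is called in the gas phase: the same order in the conductor-like model of acetonitrile in 63, the other order in none, too close to call in 2; this pair is one of those counted. Turning to a further pair of the class, the gap in the gas phase stands for the gap in the conductor-like model of acetonitrile, give or take 1.3 kcal/mol in eight cases of ten; a single barrier is another matter: its median move, 1.0 kcal/mol, is at least twice the gap's, 0.5 kcal/mol; these numbers are on the change of medium alone, not on how true the continuum model is. For this pair the gap's move is 0.8 kcal/mol: within the 1.3 kcal/mol of eight in ten; the chloro member has the lower barrier in the gas phase and in the conductor-like model of acetonitrile alike: the order holds.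

How often such an estimate holds was counted on some computed cases of the class; for further cases it may hold less often.

B3LYP-D3(BJ)/def2-SVP puts the gas-phase barriers too low: on the same geometries ωB97M-V/def2-TZVP gives 28.4 kcal/mol for the ethyl member and 24.2 kcal/mol for the chloro member.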